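`FC(F)(F)[C:5]([CH:8]=[C:1]=[O:2])=[O:3].C[Si](C)(C)[C:4]#[CH:7]`

The structures as drawn place a trifluoromethyl group on C5 and a trimethylsilyl group on C4 in `FC(F)(F)[C:5]([CH:8]=[C:1]=[O:2])=[O:3].C[Si](C)(C)[C:4]#[CH:7]>>C[Si](C)(C)[c:4]1[c:1](=[O:2])[cH:8][c:5](C(F)(F)F)[o:3][cH:7]1`. As drawn, from left to right, this step is a [4+2] cycloaddition of an alpha-oxoketene with an alkyne to a 4H-pyran-4-one.

The ketene `FC(F)(F)[C:5]([CH:8]=[C:1]=[O:2])=[O:3]` has a chain of three carbons. The ketene carbon C1 carries O2 by a double bond and is joined to C8, which bears one hydrogen. C8 is in turn joined to the carbonyl carbon C5, which carries O3 by a double bond and holds the trifluoromethyl group as its remaining substituent. The four atoms O3, C5, C8 and C1 are the stretch of this molecule that enters the new ring, while O2 stays outside it, on C1. The alkyne `C[Si](C)(C)[C:4]#[CH:7]` is terminal: C4 and C7 are linked by a triple bond, C4 bears the trimethylsilyl group and C7 bears one hydrogen.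

Two bonds form, O3-C7 and C1-C4, and each joins the ketene to the alkyne. Within the ketene, O3-C5 drops to a single bond, C5-C8 rises to a double bond, and C8-C1 drops to a single bond. The triple bond C7-C4 becomes a double bond. The new ring has six members, with O3 as its one ring oxygen, and C1 is now a ring carbonyl carbon flanked by C8 and C4. The trifluoromethyl group remains on C5, beside the ring oxygen, and the trimethylsilyl group remains on C4, beside C1.

Electronic energies in the gas phase, barriers from the separated molecules; both levels on geometries from B3LYP-D3(BJ)/def2-SVP. The barrier of this step: 9.3 kcal/mol at B3LYP-D3(BJ)/def2-SVP; 17.4 kcal/mol at ωB97M-V/def2-TZVP; the move, +8.1 kcal/mol. Its class, 47 steps computed alike, has a median of +7.3 kcal/mol for that change, with eight of ten from +6.1 kcal/mol to +8.3 kcal/mol: this step lies inside that span. For a next step of this class computed alike: add the class's median to the barrier at B3LYP-D3(BJ)/def2-SVP and allow for 1.2 kcal/mol: so near the sum came to the barrier at ωB97M-V/def2-TZVP in eight of ten or more of these steps. For this step too the sum came within the allowance: 16.6 kcal/mol, 0.8 kcal/mol from its barrier at ωB97M-V/def2-TZVP.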